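Start at the reactant end of the path, before any bond has started to change. The reaction as drawn is `C[CH:7]=[C:6]=O.O=[C:9]=[CH:8]Cl>>C[C@H:7]1[C:6](=O)[C@H:8](Cl)[C:9]1=O`.

The step drawn here, read from left to right, is a [2+2] cycloaddition of two ketenes to a cyclobutane-1,3-dione.

What are the two molecules at this end? The molecule `C[CH:7]=[C:6]=O` has C6 as its central carbon, joined by one double bond to oxygen and by another to C7. C7 carries a methyl group and a hydrogen. The molecule `O=[C:9]=[CH:8]Cl` has the same cumulated skeleton, with C9 as its central carbon, joined by one double bond to oxygen and by another to C8. C8 carries a chlorine atom and a hydrogen.

What does each reacting atom bear? C6 and C9 bear an oxygen each, and neither carries any other group. The two molecules differ at their outer carbons: a methyl group on C7, a chlorine atom on C8. Each of these outer carbons also has its hydrogen.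

Which new bonds join the two molecules? Two bonds form. C7-C9 forms between the methyl-bearing carbon of one molecule and the central carbon of the other. C6-C8 forms between the central carbon of the methyl-bearing molecule and the chlorine-bearing carbon. Each central carbon thus meets the outer carbon of its partner.

What becomes of the bonds already there? C7-C6 drops to a single bond, and C8-C9 drops to a single bond. No bond breaks in the drawing. Both carbon-oxygen double bonds appear again on the product side, and the methyl group, the chlorine atom and the two hydrogens keep their places.

What stands at the other end? The product is `C[C@H:7]1[C:6](=O)[C@H:8](Cl)[C:9]1=O`, a four-membered ring made of carbon atoms alone, with two carbonyl groups at opposite corners. Going round it, the atoms run C7, C6, C8, C9 and back to C7. C6 and C9 are the carbonyl carbons. C7 holds the methyl group and a hydrogen, C8 holds the chlorine atom and a hydrogen, and each of these two stands between the two carbonyl carbons. Both C7 and C8 are drawn with a defined configuration.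

At B3LYP-D3(BJ)/def2-SVP in the gas phase: electronic energies, counted from the complex of the two partners; a bond's progress is the share made of its change in Wiberg bond order between the path's two ends.

The barrier comes to 12.9 kcal/mol, the reaction energy to -26.7 kcal/mol.

The saddle point has C7-C9 at 1.72 Å (bond order 0.64) and C6-C8 at 2.70 Å (bond order 0.12).

41%: so far, on the mean, the two forming bonds have come at the saddle point; over 68 steps of the class, computed alike, the median is 39%, and the middle eight tenths run from 29% to 47%: this step lies inside that span.

Halved at the median of their reaction energies, -27.8 kcal/mol, these steps show a median of 33% at the saddle points of the more downhill half and of 43% in the other half: in this class the bonds have come less far at the saddle points of the more downhill steps; this step is of the less downhill half.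

Beside two other classes computed alike, from the most downhill on, each with its median reaction energy and the median of how far the bonds have come at its saddle points: a 1,3-dipolar cycloaddition of a nitrile sulfide to an alkene, 410 steps: -33.6 kcal/mol, 27%; this step's class, 68 steps: -27.8 kcal/mol, 39%; a 1,5-electrocyclisation of a vinyldiazo compound to a 3H-pyrazole, 58 steps: -2.4 kcal/mol, 41%.

In 99 of every 100 steps of this step's class the bond that stands in C7-C9's place is further along at the saddle point than the one in C6-C8's, in 1 the other way round; in 0 the two are level or no call can be made; in this step C7-C9 is the further along.

In this step's class the bonds have come within 10 points of the class's median in eight of ten or more of the steps: so much to allow for on a next step of the class; less far the more downhill that next step is. At the more reliable ωB97M-V/def2-TZVP the median reaction energy for the 1,3-dipolar cycloaddition of a nitrile sulfide to an alkene would be about -44 kcal/mol in place of -33.6 kcal/mol. At ωB97M-V/def2-TZVP the median reaction energy for the 1,5-electrocyclisation of a vinyldiazo compound to a 3H-pyrazole would be about -9 kcal/mol in place of -2.4 kcal/mol.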